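`CCC[C@H:3]([CH3:6])[S@:2](C)=[O:7]`

How far along its path does the saddle point of this step lie, and where does that place the step among the steps of its class?

C3 carries one hydrogen, an unbranched propyl chain, C6 and S2, so the carbon that bears the sulfur is a secondary carbon. C6 is a methyl carbon with three hydrogens, H6 among them, and its sole carbon neighbour is C3. S2 carries C3, a methyl group of its own and O7, a terminal oxygen drawn with a double bond to S2. Both C3 and S2 are drawn as stereocentres. H6 and O7 stand on different atoms in the reactant: H6 sits on C6, O7 sits on S2, and C6 and S2 both sit on C3. The connection from H6 to O7 thus runs through C6, C3 and S2.

The step as drawn is `CCC[C@H:3]([CH3:6])[S@:2](C)=[O:7]>>CCC[CH:3]=[CH2:6].C[S:2][OH:7]`.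

As drawn, from left to right, this step is a sulfoxide syn elimination.

On the left of the arrow stands one molecule, and on the right stand two. H6 passes from carbon to oxygen: H6-O7 forms and H6-C6 breaks. C3-S2 breaks as well, so the sulfur, with its methyl group and its oxygen, parts from the carbon chain. C6-C3 rises to a double bond, and S2-O7 drops to a single bond. Of the five bonds that change, one forms, two break, and C6-C3 and S2-O7 count in neither group, since the two atoms of each stay joined.

The carbon product is `CCC[CH:3]=[CH2:6]`. Its double bond stands at the end of the chain, C6 is now a methylene end, and C3 bears one hydrogen and the propyl chain. C3 is no stereocentre in this product. The sulfur product is `C[S:2][OH:7]`, in which S2 carries its methyl group and O7, and O7 carries the former H6 as a hydroxyl group on sulfur. The propyl chain stays on C3 through the step, and the methyl group stays on S2.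

At B3LYP-D3(BJ)/def2-SVP in the gas phase: electronic energies, counted from the minimum at the reactant end of the path; a bond's progress is the share made of its change in Wiberg bond order between the path's two ends.

23.2 kcal/mol is the barrier, +5.8 kcal/mol the reaction energy.

The saddle point has H6-O7 at 1.27 Å (bond order 0.42), H6-C6 at 1.34 Å (bond order 0.47) and C3-S2 at 2.47 Å (bond order 0.37).

On the mean the three forming and breaking bonds have come 52% of their way at the saddle point; the 34 steps of its class computed alike show a median of 50%, eight of ten between 49% and 52%: this step lies at the upper edge of that span, within a point of its end.

These steps split at their median reaction energy, +1.1 kcal/mol: the half with the lower reaction energies has its saddle points at a median of 50%, the other half at 51%: within a point of each other: in this class the two halves do not part; this step is of the half with the higher reaction energies.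

The 116 classes computed alike, cut in three by their median reaction energies: in the most downhill third (-107.7 kcal/mol to -31.9 kcal/mol) the classes' saddle points lie at a median of 27%, in the middle third at 40%, in the third at the uphill end (-6.0 kcal/mol to +37.8 kcal/mol) at 51%; this step's class, at +1.1 kcal/mol, is of the last third; for related steps textbooks know this direction, the more downhill the earlier the saddle point, as the Hammond postulate.

Eight of ten or more of the steps of this step's class keep within 2 points of its median; allow for as much on a next step of the class. A basis as small as def2-SVP describes oxidised sulfur poorly. On the same geometries the more reliable ωB97M-V/def2-TZVP gives this step a barrier of 35.3 kcal/mol. For steps of this kind ωB97M-V/def2-TZVP puts the reaction energy about 9 kcal/mol higher than B3LYP-D3(BJ)/def2-SVP does, which would make it about +15 kcal/mol for this step. At ωB97M-V/def2-TZVP the median reaction energy for this step's class would be about +10 kcal/mol in place of +1.1 kcal/mol.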